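`O=[N+]([O-])c1cccc([C:3]2=[C:1](C(F)(F)F)[CH2:8][S:6](=O)(=O)[CH2:5]2)c1`

Notes to self on this one. Two bonds have to break, C8-S6 and C5-S6: `O=[N+]([O-])c1cccc([C:3]2=[C:1](C(F)(F)F)[CH2:8][S:6](=O)(=O)[CH2:5]2)c1>>O=[N+]([O-])c1cccc([C:3]([C:1](C(F)(F)F)=[CH2:8])=[CH2:5])c1.O=[S:6]=O`

The step drawn here, read from left to right, is a cheletropic loss of sulfur dioxide from a 3-sulfolene to a diene.

Read the reactant slowly. It holds a five-membered ring. Going round it: S6, C5, C3, C1, C8, and back to S6. S6 carries two oxygens, each drawn with a double bond. C5 and C8 are the two methylene ends, each bonded to S6. The ring's carbon-carbon double bond lies between C3 and C1. C1 bears the trifluoromethyl group. C3 bears a benzene ring with a nitro group in the meta position. That makes the two methylene ends different as drawn: C8 is bonded to the carbon with the trifluoromethyl group, C5 to the carbon with the nitrophenyl ring.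

Now the other side of the arrow. S6 leaves with its two oxygens as sulfur dioxide, `O=S=O`. The four carbons stay behind as the diene `[CH2:5]=[C:3]([C:1](=[CH2:8])C(F)(F)F)c1cccc([N+](=O)[O-])c1`, a chain running C5, C3, C1, C8. C8-C1 rises to a double bond, C3-C5 rises to a double bond, and C1-C3 drops to a single bond. Those are all the changes to keep track of.

What is open? How high is the barrier for this step? Where on the path does the transition state lie? And do the two carbon-sulfur bonds change together or one after the other?

Things to watch at each stop: the lengths of the two bonds to sulfur, their bond orders, and the energy. Conventions, noted once: what follows is electronic energy at B3LYP-D3(BJ)/def2-SVP in the gas phase wherever nothing else is named, with each barrier counted from the minimum at the reactant end of the path. Also, bond orders are Wiberg bond orders in the IAO basis.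

First stop: the sulfur atom and its two methylene neighbours, partway up the climb. 25% into the stretch of the path in which the bonds change, the electronic energy at B3LYP-D3(BJ)/def2-SVP in the gas phase stands at 12.9 kcal/mol above the minimum at the reactant end of the path; C8-S6 is 2.12 Å long (bond order 0.55), C5-S6 is 1.96 Å long (0.64).

Next, the same two bonds at a stop further along the stretch, with the energy beside them. 50% into that stretch the energy stands at 19.3 kcal/mol; C8-S6 is 2.43 Å long (bond order 0.28), C5-S6 is 2.21 Å long (0.40).

The point at 50% of that stretch is not the path's end: its energy stands 19.9 kcal/mol above the minimum at the product end of the path. The step has a reaction energy in electronic energy between the minima at the two ends of the path at B3LYP-D3(BJ)/def2-SVP in the gas phase that comes to -0.6 kcal/mol.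

How high is the barrier, then? The calculation gives a 19.3 kcal/mol barrier in electronic energy above the minimum at the reactant end of the path at B3LYP-D3(BJ)/def2-SVP in the gas phase. Right beside it stands a 33.3 kcal/mol barrier in electronic energy above the minimum at the reactant end of the path at ωB97M-V/def2-TZVP//B3LYP-D3(BJ)/def2-SVP in the gas phase.

Where on the path does the transition state sit? The transition state comes at 49% of the stretch of the path in which the bonds change, and judged by how far the bond changes have come, the transition state is central.

Last question, the two bonds to sulfur one at a time. C8-S6 reaches half of its change at 42% of the stretch of the path in which the bonds change, and C5-S6 reaches half of its change at 51% of that stretch. Along the path the bonds change in one stage. A basis as small as def2-SVP describes oxidised sulfur poorly. On the same geometries the more reliable ωB97M-V/def2-TZVP gives this step a reaction energy of +10.9 kcal/mol. In electronic energy the step is therefore uphill, not downhill.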